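How high is the barrier of this step, and how much does that number depend on the level of theory?

Let us take it slowly and begin with the drawing, `CC(C)(C)[S@:9](=O)[O:2][CH2:1][C:6](C=O)=[CH2:8]>>CC(C)(C)[S:9](=O)([CH2:8][C:6](C=O)=[CH2:1])=[O:2]`. On S9 sit a tert-butyl group and a doubly bonded oxygen, and O2 links S9 to the methylene carbon C1. C1 is joined to C6, which bears a formyl group and the double bond to the methylene end C8. In the product, S9 carries the tert-butyl group, two doubly bonded oxygens and C8, and C1 has become the methylene end of the double bond on C6. The formyl group stays on C6.

Now compare the two sides bond by bond. C8-S9 forms and C1-O2 breaks. C6-C1 rises to a double bond, C8-C6 drops to a single bond, and O2-S9 rises to a double bond.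

As drawn, from left to right, this step is a [2,3] rearrangement of an allyl sulfinate to an allyl sulfone.

At the saddle point the reacting atoms form a ring of five atoms: S9, O2, C1, C6 and C8. The saddle point and the minima on both sides were optimised at B3LYP-D3(BJ)/def2-SVP, and every other level here is a single point on those geometries. Two questions are open. How high does the saddle point lie above the reactant, and where does the product lie? And what does each further level give for those two numbers?

We start at the geometry's own level. The level is B3LYP-D3(BJ)/def2-SVP in the gas phase, the energies are given in electronic energy and a barrier is counted from the reactant at its lowest located minimum, unless something else is named. The calculation gives a barrier that comes to 35.4 kcal/mol in electronic energy above the reactant at its lowest located minimum at B3LYP-D3(BJ)/def2-SVP in the gas phase. The balance of the step is a 2.4 kcal/mol reaction energy in electronic energy between the reactant and the product, each at its lowest located minimum at B3LYP-D3(BJ)/def2-SVP in the gas phase.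

Next stands PBE0-D3(BJ)/def2-SVP, which keeps the basis set of the geometry's own level and carries another name in front of the slash. What does this level say? On those geometries we have a barrier that comes to 35.9 kcal/mol in electronic energy above the reactant at its lowest located minimum at PBE0-D3(BJ)/def2-SVP//B3LYP-D3(BJ)/def2-SVP in the gas phase. For the balance of the step we have a -1.1 kcal/mol reaction energy in electronic energy between the reactant and the product, each at its lowest located minimum at PBE0-D3(BJ)/def2-SVP//B3LYP-D3(BJ)/def2-SVP in the gas phase. In electronic energy in the gas phase, the change from B3LYP-D3(BJ)/def2-SVP to PBE0-D3(BJ)/def2-SVP//B3LYP-D3(BJ)/def2-SVP moves the barrier, counted from the reactant at its lowest located minimum, by 0.5 kcal/mol: the two values count as about the same.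

Now we turn to the other basis set, with B3LYP-D3(BJ)/6-31G(d), where the name in front of the slash is that of the geometry's own level. On the same geometries we find a barrier that comes to 32.8 kcal/mol in electronic energy above the reactant at its lowest located minimum at B3LYP-D3(BJ)/6-31G(d)//B3LYP-D3(BJ)/def2-SVP in the gas phase. Its balance of the step is a -2.0 kcal/mol reaction energy in electronic energy between the reactant and the product, each at its lowest located minimum at B3LYP-D3(BJ)/6-31G(d)//B3LYP-D3(BJ)/def2-SVP in the gas phase. In electronic energy in the gas phase, the change from B3LYP-D3(BJ)/def2-SVP to B3LYP-D3(BJ)/6-31G(d)//B3LYP-D3(BJ)/def2-SVP lowers the barrier, counted from the reactant at its lowest located minimum, by 2.6 kcal/mol.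

The remaining level, M06-2X/6-31G(d), uses that same basis set. What do its two numbers look like? On the same geometries the calculation brings a barrier that comes to 40.6 kcal/mol in electronic energy above the reactant at its lowest located minimum at M06-2X/6-31G(d)//B3LYP-D3(BJ)/def2-SVP in the gas phase. The balance of the step stands at a -0.3 kcal/mol reaction energy in electronic energy between the reactant and the product, each at its lowest located minimum at M06-2X/6-31G(d)//B3LYP-D3(BJ)/def2-SVP in the gas phase. In electronic energy in the gas phase, the change from B3LYP-D3(BJ)/def2-SVP to M06-2X/6-31G(d)//B3LYP-D3(BJ)/def2-SVP raises the barrier, counted from the reactant at its lowest located minimum, by 5.2 kcal/mol. Outside that comparison, ωB97M-V/def2-TZVP, which benchmarks usually find more accurate, gives this step a barrier of 35.3 kcal/mol and a reaction energy of -10.8 kcal/mol on the same geometries.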